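`CC(C)(C)[C+]([CH:7]=[CH2:9])[CH:1]=[CH2:2]>>CC(C)(C)C1=[CH:1][CH2:2][CH2:9][CH+:7]1`

`c1coc([C+]([CH:7]=[CH2:9])[CH:1]=[CH2:2])c1>>c1coc(C2=[CH:1][CH2:2][CH2:9][CH+:7]2)c1`

Read from left to right, both reactions drawn here are of one class: each is a 4 pi electrocyclic ring closure of a pentadienyl cation.

One group is swapped: the tert-butyl member carries a tert-butyl group on the central carbon, the 2-furyl member a 2-furyl group on that same carbon, and every other atom is drawn alike. Each reactant is a cation with the formal positive charge on that central carbon. Two vinyl arms hang from it, one made of C1 and C2, the other of C7 and C9, with C2 and C9 as the methylene ends. The tert-butyl group is a quaternary carbon bearing three methyl groups. The 2-furyl group is a five-membered ring with one oxygen, attached through the ring carbon next to that oxygen.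

In both members, C9-C2 forms between the two methylene ends, and no bond breaks as drawn. C1-C2 drops to a single bond, and so does C9-C7. The central carbon and C1 now share a double bond, and the formal positive charge stands on C7. The changed group stands on the central carbon, which is bonded to C1 and C7. It is neither end of the new bond, and C1 and C7 lie between it and those ends. Each product is a cyclopentenyl cation, a ring of five carbons, with the group still attached to its alkene carbon.

Each structure is the one optimised in the gas phase, with the solvent model added by a single-point calculation; the two barriers have the same kind of zero: the reactant at its lowest located minimum; which barrier is the lower is said only for gaps over 1.0 kcal/mol; electronic energy and the level B3LYP-D3(BJ)/def2-SVP apply to every barrier here.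

For the tert-butyl member the barrier in the gas phase is 7.8 kcal/mol, for the 2-furyl member it is 19.4 kcal/mol: the tert-butyl member has the lower barrier, by 11.6 kcal/mol.

The barriers in a conductor-like polarizable continuum model of toluene are 6.6 kcal/mol for the tert-butyl member and 17.7 kcal/mol for the 2-furyl member: the two lie 11.1 kcal/mol apart, and the tert-butyl member has the lower barrier.

The tert-butyl member's barrier moves by -1.2 kcal/mol from the gas phase to the conductor-like model of toluene, the 2-furyl member's by -1.7 kcal/mol; with its sign, as the 2-furyl member's barrier less the tert-butyl member's, the gap reads +11.6 kcal/mol and then +11.1 kcal/mol: a move of 0.5 kcal/mol.

Among 44 counted pairs that 31 reactions of the class form, a gap moves by 0.7 kcal/mol in the median where a barrier moves by 1.4 kcal/mol (sizes alone), and by 1.1 kcal/mol or less in eight pairs of ten; counted over the 39 pairs whose gap is called in the gas phase: the same order in the conductor-like model of toluene in 37, the other order in none, too close to call in 2; the count takes in this pair too.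

If a further pair of this class is in question, take the gap in the gas phase as the estimate of the gap in the conductor-like model of toluene, usually to within 1.1 kcal/mol; a barrier by itself moves by 1.4 kcal/mol in the median, at least twice as far as a gap (0.7 kcal/mol); how true the continuum model is lies outside these numbers.

Worked on this pair: a move of 0.5 kcal/mol, within the allowance of 1.1 kcal/mol; the pair's order holds: the tert-butyl member has the lower barrier in the gas phase and in the conductor-like model of toluene.

How often such an estimate holds was counted on some computed cases of the class; for further cases it may hold less often.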